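Let us start with what is on the board, `C/[N:8]=[CH:1]/[CH:7]=[C:2](/[N+](=O)[O-])[CH3:5]`. C2 carries a nitro group and the methyl carbon C5, C7 links C2 to C1, and C1 is joined to the imine nitrogen N8, which bears its own methyl group. The other member is `C/[N:8]=[CH:1]/[CH:7]=[C:2](/c1cccc([N+](=O)[O-])c1)[CH3:5]`, with a 3-nitrophenyl group on C2 in place of the nitro group.

The step as drawn for the nitro member is `C/[N:8]=[CH:1]/[CH:7]=[C:2](/[N+](=O)[O-])[CH3:5]>>C[NH:8]/[CH:1]=[CH:7]\[C:2]([N+](=O)[O-])=[CH2:5]`. The H5-C5 bond breaks and the H5-N8 bond forms. C5-C2 and C7-C1 rise to double bonds, while C2-C7 and C1-N8 drop to single bonds. The group that we vary stands on C2, an atom next to C5, which loses H5.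

What might this change do? The forecaster reasoned that H5 would move toward the electronegative N8 with partial protic character and that negative charge would build at C5 and C2. It reasoned that a nitro group directly on C2 would spread that charge onto its oxygens and would stabilize the transition state, but this rests on a mistake, since resonance carries charge from C5 to C7 and N8, not to C2 or into a group there. The forecaster thought that the meta nitro group of the 3-nitrophenyl ring could not conjugate through the ring to C2 and would offer only a small inductive pull. The forecaster concluded that the nitro member would have the lower barrier and put a figure on the gap between the two.

For the energies, the level is ωB97M-V/def2-TZVP//B3LYP-D3(BJ)/def2-SVP in the gas phase, the energies are given in electronic energy and a barrier is counted from the reactant at its lowest located minimum, unless something else is named. The blind forecast that the nitro member would have the lower barrier does not hold: the barrier in electronic energy above the reactant at its lowest located minimum at ωB97M-V/def2-TZVP//B3LYP-D3(BJ)/def2-SVP in the gas phase for the 3-nitrophenyl member, 27.4 kcal/mol, is lower than that for the nitro member, 31.0 kcal/mol. On the size of the gap, the blind forecast of 5.0 kcal/mol for the gap by which the nitro member would lie below the other, both barriers taken in electronic energy above the reactant at its lowest located minimum at ωB97M-V/def2-TZVP//B3LYP-D3(BJ)/def2-SVP in the gas phase, came out 8.6 kcal/mol too large. Counted member against member, the barrier in electronic energy above the reactant at its lowest located minimum at ωB97M-V/def2-TZVP//B3LYP-D3(BJ)/def2-SVP in the gas phase of the nitro member lies 3.6 kcal/mol above that of the 3-nitrophenyl member.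

Now we turn to the two transition states, and for these charges are IAO charges and bond orders are Wiberg bond orders in the IAO basis, at B3LYP-D3(BJ)/def2-SVP. The atom that bears the varied group is C2, next to C5. Our next question is how H5-C5 stands against H5-N8. H5-C5 and H5-N8 are about equally far along at the transition state of the nitro member, and H5-C5 and H5-N8 are about equally far along at the transition state of the 3-nitrophenyl member.

Where does each saddle point sit on the path? The transition state is central in both members. Setting the two saddle points side by side, the two members are about the same in the mean share of their change in bond order that the two forming and breaking bonds have made, the charge on H5, the charge on C5, the charge on N8 and the synchronicity, all at the transition state.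

Next we draw where the step ends, `C=C(/C=C\NC)[N+](=O)[O-]` for the nitro member and `C=C(/C=C\NC)c1cccc([N+](=O)[O-])c1` for the 3-nitrophenyl member. The reaction energy in electronic energy between the reactant and the product, each at its lowest located minimum at ωB97M-V/def2-TZVP//B3LYP-D3(BJ)/def2-SVP in the gas phase for the 3-nitrophenyl member, 1.7 kcal/mol, is lower than that for the nitro member, 6.3 kcal/mol.

We add one further pair of barriers to the board. The barrier in electronic energy above the reactant at its lowest located minimum at B3LYP-D3(BJ)/def2-SVP in the gas phase for the 3-nitrophenyl member, 24.2 kcal/mol, is lower than that for the nitro member, 26.5 kcal/mol.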